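The forecaster's first thought: both hydrogens on one carbon would leave as a pair. I start where it started, with `N#C[C@H]1[CH2:3][O:4]1`. A three-membered ring, one oxygen, two carbons. One ring carbon carries the cyano group. The other is C3, a methylene carbon, with H3a and H3b on it and O4 next to it.

What has to happen is plain from the drawing. C3-H3a breaks. C3-H3b breaks. H3a-H3b forms. Dihydrogen departs, and what remains is `N#C[C@H]1[C-:3]=[O+:4]1`, with C3 bare of hydrogen. The reacting atoms C3, H3a and H3b make a ring of three at the saddle point.

Now the forecaster's chain of thought. The forecaster pictured the remaining carbon as a divalent center leaning on the lone pair of the neighbouring oxygen. It reasoned that this donation alone would make the step feasible at all. The forecaster thought the small ring should work against the product, since the narrow angle at C3 would hinder that donation. The cyano group was expected to matter little, since the forecaster judged that it would have no overlap with the orbital emptying at C3. The forecaster concluded that the barrier should lie in the range of one-center dihydrogen loss, pushed up by the ring.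

On geometry, the forecaster expected an uneven saddle point. One hydrogen would be almost gone while the other would still stay near carbon. The two hydrogens should already stand close to each other, in the forecaster's view. The forecaster inferred that the transition state would be late, since it thought the new bond would be largely made there.

I commit to that and turn to the calculation. Geometry comes before energy. The calculation gives H3a-H3b at 1.01 Å and C3-H3a at 1.18 Å and C3-H3b at 1.63 Å at the transition state. For reference, the starting bond is C3-H3a measuring 1.10 Å at the reactant end of the path, and the finished molecule has H3a-H3b measuring 0.76 Å at the product end of the path. Between the two bonds to carbon, C3-H3b at the transition state, 1.63 Å, is longer than C3-H3a, 1.18 Å.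

How far have the bonds changed? A convention is needed here: charges are IAO charges and bond orders are Wiberg bond orders in the IAO basis, at B3LYP-D3(BJ)/def2-SVP. With that, on average the three forming and breaking bonds stand at 31% of their change in bond order at the transition state. The calculation also gives a synchronicity of 0.93 at the transition state, and the path has a single stage.

Now the height. The convention for it: energies are given in electronic energy at M06-2X/def2-TZVP//B3LYP-D3(BJ)/def2-SVP in the gas phase, unless something else is named, and a barrier is counted from the minimum at the reactant end of the path. The calculation gives a barrier of 99.3 kcal/mol in electronic energy above the minimum at the reactant end of the path at M06-2X/def2-TZVP//B3LYP-D3(BJ)/def2-SVP in the gas phase.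

I go through the guesses one at a time. On the height: the blind forecast of 92.0 kcal/mol for the barrier in electronic energy above the minimum at the reactant end of the path at M06-2X/def2-TZVP//B3LYP-D3(BJ)/def2-SVP in the gas phase came out 7.3 kcal/mol too low. On the distance between the hydrogens: the blind forecast of 1.05 Å for H3a-H3b at the transition state came out 0.04 Å too long, which counts as a hit. On the bond from carbon to H3a: the forecast of 1.55 Å for C3-H3a came out 0.37 Å too long. On the place of the saddle point along the path: the blind forecast that the transition state would be late does not hold: this is an early transition state.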